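Cyano groups and a chlorine sit next to the reacting atoms in `N#C[C:8]1=[C:6](C#N)[C@H:11]2[CH2:7][CH2:9][C@@H:2]1[CH:3]=[C:10]2Cl>>N#C[c:8]1[c:6](C#N)[cH:11][c:10](Cl)[cH:3][cH:2]1.[CH2:7]=[CH2:9]`. The step drawn here, read from left to right, is a retro-Diels-Alder loss of an alkene from a bicyclooctadiene to an arene.

What is the reactant? The molecule `N#C[C:6]1=[C:8](C#N)[C@H:2]2[CH:3]=[C:10](Cl)[C@@H:11]1[CH2:7][CH2:9]2` is the bicyclooctadiene of this step, with C2 and C11 as its two bridgehead carbons, each bearing one hydrogen. Three two-carbon bridges join them. The first is the double bond C6-C8, with a cyano group on each of its carbons. The second is the double bond C3-C10, with chlorine on C10 and hydrogen on C3. The third is the saturated C7-C9 bridge of two methylene carbons.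

What stands beside each bridgehead? C11 is bonded to C6, C7 and C10. C2 is bonded to C8, C9 and C3.

Which bonds change? C11-C7 and C2-C9 break. C9-C7 rises to a double bond, and these two carbons leave as ethene, `C=C`.

What is the other product? The carbons C2, C3, C10, C11, C6 and C8 make up the benzene ring of `N#C[c:8]1[cH:2][cH:3][c:10](Cl)[cH:11][c:6]1C#N`, with cyano groups on the neighbouring atoms C6 and C8 and chlorine on C10.

Each barrier stands above the reactant at its lowest located minimum; the barriers told here are electronic energies, all at B3LYP-D3(BJ)/def2-SVP; every structure stays as optimised in the gas phase; a solvent model changes the energy alone.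

For this step a barrier of 30.9 kcal/mol in the gas phase stands beside one of 30.4 kcal/mol in a conductor-like polarizable continuum model of toluene; the shift with the change of medium is -0.5 kcal/mol.

Among the steps counted for the class, 158 in all, the same change of medium shifts the barrier by -0.4 kcal/mol in the median, and by -0.6 kcal/mol to -0.1 kcal/mol in eight of ten; this step is one of the counted; it lies within that span.

Turning to a further step of this class, the barrier in the conductor-like model of toluene is estimated as the one in the gas phase less 0.4 kcal/mol; the margin on that is 0.3 kcal/mol, the span's greatest distance from the median; the margin tells how well the one medium's barrier can stand in for the other's, nothing on the continuum model's accuracy; more than half of the median shift is margin here (0.3 kcal/mol of 0.4 kcal/mol): the direction carries to a further step, the size much less so.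

Carried out on this step, the rule gives 30.9 kcal/mol less 0.4 kcal/mol, that is 30.5 kcal/mol; the barrier computed in the conductor-like model of toluene is 30.4 kcal/mol, and that leaves 0.1 kcal/mol, inside the margin; with nothing taken off the gap would be 0.5 kcal/mol.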